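How far along its path does the saddle point of this step lie, and where does that put it among the steps of its class?

Start with the bonds that have to be made and broken, and read them off the reaction as drawn: `N#CC[C:9]1=[CH:2][C@H:1]([SiH3:6])[CH:5]=[CH:3]1>>N#CC[C:9]1=[CH:3][C@@H:5]([SiH3:6])[CH:1]=[CH:2]1`. Si6-C5 forms and Si6-C1 breaks. As drawn, from left to right, this step is a [1,5]-sigmatropic shift of a silyl group around a cyclopentadiene ring.

Now walk round the left-hand structure slowly, atom by atom. It holds a ring of five carbons. C9 is double-bonded to C2, C2 is joined to C1, C1 is joined to C5, C5 is double-bonded to C3, and C3 is joined back to C9. C1 is the one ring carbon with no double bond, and it carries two things: the silyl group, with Si6 at its centre, and one hydrogen. C2, C5 and C3 each carry one hydrogen. C9 carries no hydrogen; it bears the cyanomethyl group, a methylene joined to a cyano group.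

Next, look at what stands around the two reacting carbons. C1 and C5 are direct neighbours in the ring, and the silyl group moves from the one to the other. C1 has C2 as its other ring neighbour, and C5 has C3. Both C2 and C3 are bonded to C9, so the cyanomethyl group sits two ring bonds away from C1 and two ring bonds away from C5.

The right-hand structure tells you what becomes of the double bonds. There C9 is double-bonded to C3, and C1 is double-bonded to C2, while C5 holds the silyl group and a hydrogen. So C1-C2 rises to a double bond and C3-C9 rises to a double bond, while C5-C3 drops to a single bond and C9-C2 drops to a single bond. These four bonds change their order and stay in place; the one bond that forms and the one that breaks are both at Si6.

Read without labels, the two structures have the same connectivity, and their stereo marks at the silyl-bearing carbon make them mirror images. The silyl group keeps its three hydrogens, and the cyanomethyl group stays on C9.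

How far have the two bonds at Si6 come at the saddle point, and how does this step compare with its class?

At B3LYP-D3(BJ)/def2-SVP in the gas phase: electronic energies, counted from the minimum at the reactant end of the path; a bond's progress is the share made of its change in Wiberg bond order between the path's two ends. This step's barrier is 14.0 kcal/mol and its reaction energy 0.0 kcal/mol. At the saddle point Si6-C5 measures 2.16 Å (bond order 0.42) and Si6-C1 measures 2.16 Å (bond order 0.42). 50%: so far, on the mean, the two forming and breaking bonds have come at the saddle point; over 152 steps of the class, computed alike, the median is 51%, and the middle eight tenths run from 49% to 54%: this step lies at the lower edge of that span, within a point of its end. Cut in two at their median reaction energy, +1.4 kcal/mol, these steps part so: the half with the lower reaction energies has its saddle points at a median of 50%, the other half at 52%: in this class the bonds have come less far at the saddle points of the steps with the lower reaction energies; this step is of the half with the lower reaction energies. From class to class: of the 87 classes computed alike, the third whose median reaction energies are the most downhill (-107.9 kcal/mol to -31.5 kcal/mol) has its classes' saddle points at a median of 27%, the middle third 39%, the third at the uphill end (-9.5 kcal/mol to +39.7 kcal/mol) 51%; this step's class, at +1.4 kcal/mol, is of the last third; for related steps textbooks know this direction, the more downhill the earlier the saddle point, as the Hammond postulate. In this step's class the bonds have come within 3 points of the class's median in eight of ten or more of the steps: so much to allow for on a next step of the class; less far the lower that next step's reaction energy.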